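What does this one step cost, and where does it end? Start from the drawing: `C[N+:5]([B-:7](F)(F)[CH2:8][C:1](c1cccc(Cl)c1)=[CH2:4])=[CH2:6]>>C[N:5]([B:7](F)F)[CH2:6][CH2:4][C:1](c1cccc(Cl)c1)=[CH2:8]`. As drawn, from left to right, this step is a transfer of the allyl group from boron to the imine carbon within the adduct of an allylborane with an imine, over a ring of six, giving an aminoborane.

Reading the labels: C8 is bonded to B7, which also carries two fluorines and is bonded to N5. C1 carries the chlorophenyl group and C8, and has a double bond to C4. N5 carries a methyl group and has a double bond to C6, and formally N5 is positive and B7 negative. On the right-hand side, C4-C6 is a new bond and C8-B7 is lost. C1-C8 rises to a double bond, C4-C1 drops to a single bond, and N5-C6 drops to a single bond.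

Open questions for the saddle point: how long are the two key bonds, how far has each come, and where does it lie between the two ends? The reacting atoms form a ring of six there, in the boat form. The optimised structure has lengths of 2.10 Å for C4-C6 and 1.85 Å for C8-B7 at the transition state. For scale, the ends of the path have C8-B7 at 1.63 Å at the reactant end of the path and C4-C6 at 1.54 Å at the product end of the path.

Now for progress. To fix terms, by bond order is meant the Wiberg bond order in the IAO basis, by charge the IAO charge, at B3LYP-D3(BJ)/def2-SVP. C4-C6 has covered 47% of the way to its product bond order at the transition state, and C8-B7 has covered 34% of the way to its product bond order. The two forming and breaking bonds have made 40% of their change in bond order on average. The three bonds that change order in the drawing stand at a bond order of 1.29 for C1-C8, a bond order of 1.38 for C4-C1 and a bond order of 1.41 for N5-C6. The saddle point is central, and the path has a single stage.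

What happens to the charge on C6, the atom receiving the new bond? The path runs from C6 with a charge of -0.05 e at the reactant end of the path to C6 with a charge of -0.09 e at the transition state.

Now the energy. Throughout, the setting, unless another is named: electronic energy, ωB97M-V/def2-TZVP//B3LYP-D3(BJ)/def2-SVP, the gas phase, with a barrier measured from the minimum at the reactant end of the path. The calculation finds a barrier that comes to 15.5 kcal/mol above the minimum at the reactant end of the path, in electronic energy at ωB97M-V/def2-TZVP//B3LYP-D3(BJ)/def2-SVP in the gas phase.

Does a continuum medium touch the barrier? Going from the gas phase to the SMD (solvation model based on density) continuum model of acetonitrile at B3LYP-D3(BJ)/def2-SVP, in electronic energy, raises the barrier, counted from the reactant at its lowest located minimum, by 2.9 kcal/mol.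

And the end of the step? Back in the gas phase, the calculation arrives at a reaction energy that comes to -25.9 kcal/mol between the minima at the two ends of the path, in electronic energy at ωB97M-V/def2-TZVP//B3LYP-D3(BJ)/def2-SVP in the gas phase.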